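In the pyrone `COC(=O)[c:4]1oc(=O)[cH:9][cH:5][cH:3]1`, C4 carries both the ester group and the ring oxygen, C9 stands next to the lactone carbonyl, and C3 and C5 each bear one hydrogen. In the alkyne `C[C:7]#[CH:8]`, C7 carries the methyl group and C8 a hydrogen. The step as drawn is `COC(=O)[c:4]1oc(=O)[cH:9][cH:5][cH:3]1.C[C:7]#[CH:8]>>COC(=O)[C@:4]12OC(=O)[C@H:9]([CH:5]=[CH:3]1)[C:7](C)=[CH:8]2`.

As drawn, from left to right, this step is a Diels-Alder reaction of a 2-pyrone with an alkyne.

Two bonds form, C9-C7 and C4-C8, and the ring oxygen and the lactone carbonyl then bridge C4 and C9 in the bicyclic adduct. C7-C8, a triple bond in the alkyne, is drawn as a double bond in the adduct, and C5-C3 is drawn double there as well.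

The forecaster reasoned that the ring would act as a four-carbon diene through C4, C3, C5 and C9, with the triple bond as the two-atom partner. It expected a single transition state with no intermediate between the complex and the adduct. The forecaster reasoned that the alkyne would be a weak partner that had to bend its substituents on the way to the transition state. From this the forecaster inferred a figure for the barrier above the complex. The forecaster expected C4-C8 to change ahead of C9-C7. It reasoned that the orbital weights at C4 and C8 would match and that the methyl-bearing C7 would trail on its way to C9. The forecaster expected a clearly downhill reaction and a central transition state with both forming bonds partly developed.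

For the discussion of the path, barriers are counted from the complex of the two partners; unless something else is named they are given in electronic energy, in the gas phase, at B3LYP-D3(BJ)/def2-SVP. Throughout, by bond order is meant the Wiberg bond order in the IAO basis. As to the shape of the path, the blind forecast that the path would run in one stage holds: the path runs in one stage.

The pair to watch along the stretch is C9-C7 and C4-C8: at 25% of the stretch of the path in which the bonds change the electronic energy at B3LYP-D3(BJ)/def2-SVP in the gas phase is 24.8 kcal/mol above the complex of the two partners, with C9-C7 at 2.44 Å (bond order 0.15), C4-C8 at 2.31 Å (0.19).

Where on this stretch does the transition state lie? The transition state comes at 40% of the stretch of the path in which the bonds change. For the position of that saddle point, the blind forecast that the transition state would be central does not hold: the two forming bonds have made 35% of their change in bond order at the transition state, on average: by that measure (under 40% early, over 60% late) it is early; where it lies on the way, in per cent of the stretch, is another measure.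

How high is the barrier? The calculation arrives at a 29.3 kcal/mol barrier in electronic energy above the complex of the two partners at ωB97M-V/def2-TZVP//B3LYP-D3(BJ)/def2-SVP in the gas phase. Alongside it stands a 28.1 kcal/mol barrier in electronic energy above the complex of the two partners at B3LYP-D3(BJ)/def2-SVP in the gas phase. The blind forecast of 27.0 kcal/mol for the barrier in electronic energy above the complex of the two partners at B3LYP-D3(BJ)/def2-SVP in the gas phase was 1.1 kcal/mol too low, which counts as a hit.

Do C4-C8 and C9-C7 change together or one after the other? C4-C8 reaches half of its change at 49% of the stretch of the path in which the bonds change, and C9-C7 reaches half of its change at 53% of that stretch. The blind forecast that C4-C8 would change before C9-C7 along the path stays open: the calculation does not settle it.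

Beyond the transition state, C9-C7 and C4-C8 remain the bonds to look at: at 74% of the stretch of the path in which the bonds change the electronic energy at B3LYP-D3(BJ)/def2-SVP in the gas phase is 7.5 kcal/mol above the complex of the two partners, with C9-C7 at 1.93 Å (bond order 0.72), C4-C8 at 1.78 Å (0.81).

The point at 74% of that stretch is not the path's end: its energy stands 32.3 kcal/mol above the minimum at the product end of the path. For the whole step the calculation finds a -24.8 kcal/mol reaction energy in electronic energy between the minima at the two ends of the path at B3LYP-D3(BJ)/def2-SVP in the gas phase.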